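Reading the drawing `C[Si](C)(C)C[C:9]1=[CH:2][C@H:8](C)[N:4]=[N:6][CH2:1]1>>C[Si](C)(C)C[C:9](/[CH:2]=[CH:8]/C)=[CH2:1].[N:6]#[N:4]`, I look at the groups on the reacting atoms. C8 carries a methyl group and one hydrogen and is drawn as a stereocentre, while C1 is a plain methylene carbon with two hydrogens. C9, next to C1, carries a trimethylsilylmethyl group, and C2, next to C8, carries one hydrogen.

As drawn, from left to right, this step is a retro-Diels-Alder loss of dinitrogen from a 3,6-dihydropyridazine to a diene.

The starting material `C[C@H:8]1[CH:2]=[C:9](C[Si](C)(C)C)[CH2:1][N:6]=[N:4]1` is a six-membered ring with two neighbouring nitrogen atoms joined by a double bond, and with one carbon-carbon double bond on the opposite side of the ring. The product side has two separate molecules: the open-chain diene `[CH2:1]=[C:9](/[CH:2]=[CH:8]/C)C[Si](C)(C)C` and dinitrogen `[N:6]#[N:4]`. C8-N4 breaks and C1-N6 breaks. No new pair of atoms is joined on the product side; the new bonding lies between atoms that were already neighbours. C8-C2 rises to a double bond and C9-C1 rises to a double bond, while C2-C9 drops to a single bond. N6-N4 rises to a triple bond. The stereocentre at C8 is gone, and the C8-C2 double bond is drawn trans. C1 is now the methylene end of the diene.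

The energies are electronic, in the gas phase; by reaction energy is meant the difference between the separate, relaxed molecules of the two sides; both levels are run on one set of geometries, from B3LYP-D3(BJ)/def2-SVP. This step's reaction energy reads -30.0 kcal/mol at B3LYP-D3(BJ)/def2-SVP and -34.7 kcal/mol at ωB97M-V/def2-TZVP: a shift of -4.7 kcal/mol. Over 345 counted steps of this class, the median shift is -5.0 kcal/mol and eight of ten fall between -6.5 kcal/mol and -3.4 kcal/mol; among those counted, this step lies inside that span. As to a further step of the class, take 5.0 kcal/mol off the value at B3LYP-D3(BJ)/def2-SVP, and the result estimates its reaction energy at ωB97M-V/def2-TZVP, with a margin of 1.6 kcal/mol (how far the span above reaches from its median); what the margin covers is the shift's spread among the counted steps, not the error of either level. On this step: -30.0 kcal/mol less 5.0 kcal/mol gives -35.0 kcal/mol; at ωB97M-V/def2-TZVP the calculation gives -34.7 kcal/mol; the difference, 0.3 kcal/mol, is inside the margin.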